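A: Start with the drawing, `C/[C:1](O)=[N:3]/[CH:8]=[CH2:2]`. C1 carries a methyl group and a hydroxyl group and is doubly bonded to N3. N3 is singly bonded to C8, and C8 is the inner carbon of a vinyl group whose methylene end is C2.

B: So a chain of four atoms, with C1 and C2 at its ends. What does it become?

A: The product is `C[C:1]1(O)[N:3]=[CH:8][CH2:2]1`. C1-C2 forms, and that closes a ring of four atoms. C8-C2 drops to a single bond. C8-N3 rises to a double bond. C1-N3 drops to a single bond. C1 keeps its methyl and hydroxyl groups and ends with four single bonds.

B: What would one expect from that alone?

A: The forecaster reasoned that the closure gives up the conjugated chain and builds a small ring, so the product should stand well above the reactant. It reasoned that the hydroxyl group on C1 stabilises the open form and that this help would vanish on closure. The nitrogen in the chain was expected to ease the reorganisation somewhat. On balance the forecaster expected a costly climb.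

B: And the position of the saddle point?

A: The forecaster argued that an uphill step should have a transition state resembling the product. It thought that the twisting of the ends and the making of the new bond would go along a single path with one saddle and no intermediate.

B: Then walk the path. Conventions, please.

A: For the energies, unless something else is named, an energy here is an electronic energy at B3LYP-D3(BJ)/def2-SVP in the gas phase, and a barrier is counted from the minimum at the reactant end of the path. For the bonds, the bond orders are of Wiberg's kind, in the IAO basis.

B: Where do the two chain ends stand near the start of the stretch?

A: The calculation gives this for the gap between them: at 7% of the stretch of the path in which the bonds change the electronic energy at B3LYP-D3(BJ)/def2-SVP in the gas phase is 38.7 kcal/mol above the minimum at the reactant end of the path, with C1-C2 at 2.41 Å (bond order 0.14).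

B: Where does the top come, and how high is it?

A: According to the calculation, the transition state lies at 43% of the stretch of the path in which the bonds change. The calculation gives a barrier of 50.8 kcal/mol in electronic energy above the minimum at the reactant end of the path at B3LYP-D3(BJ)/def2-SVP in the gas phase. Single points on the same geometries give a barrier of 49.8 kcal/mol in electronic energy above the minimum at the reactant end of the path at ωB97M-V/def2-TZVP//B3LYP-D3(BJ)/def2-SVP in the gas phase.

B: How does the estimate of the height compare?

A: On the height, the blind forecast of 44.0 kcal/mol for the barrier in electronic energy above the minimum at the reactant end of the path at B3LYP-D3(BJ)/def2-SVP in the gas phase came out 6.8 kcal/mol too low.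

B: And the new bond itself, near the saddle?

A: By its bond order, C1-C2 is half changed at 44% of the stretch of the path in which the bonds change. On the position, the blind forecast that the transition state would be late does not hold: judged by how far the bond changes have come, the transition state is central.

B: Now look past the top, at the same pair of carbons on the product side.

A: There the calculation finds that at 74% of the stretch of the path in which the bonds change the electronic energy at B3LYP-D3(BJ)/def2-SVP in the gas phase is 40.7 kcal/mol above the minimum at the reactant end of the path, with C1-C2 at 1.95 Å (bond order 0.79).

B: Last question: do the four bonds change in one go or in separate phases?

A: On the course of the path, the blind forecast that the path would run in one stage holds: along the path the bonds change in one stage.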